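Take nothing on trust and start from the drawing. The reaction as drawn is `COc1ccccc1[C:8]#[N+:1][N-:6]/[CH:5]=[CH:9]/C>>COc1ccccc1[C:8]1=[N:1][N:6]=[CH:5][C@H:9]1C`. On the left, C8 carries a benzene ring with a methoxy group on the ring carbon next to the point of attachment, and C8 is triply bonded to N1. N1 bears the formal positive charge and its neighbour N6 the formal negative charge. N6 holds C5, which has one hydrogen and is doubly bonded to C9, and C9 carries a methyl group. The chain therefore runs C8, N1, N6, C5, C9, with the aryl group at one terminus and the methyl group at the other. On the right the chain is closed, and the product is drawn with a five-membered ring. In that ring C8 keeps its aryl group and is doubly bonded to N1, while N6 is doubly bonded to C5. C9 is a stereocentre there, carrying its methyl group and one hydrogen. Neither nitrogen bears a formal charge on the right. The step drawn here, read from left to right, is a 1,5-electrocyclisation of an N-vinyl nitrile imine.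

Read from the two sides, C8-C9 forms as the one new bond, C5-C9 drops to a single bond and N6-C5 rises to a double bond. C8-N1 is triple on the left and double on the right. What the drawing leaves open is the height of the climb and the place of the transition state on the path. By convention, unless something else is named, an energy here is an electronic energy at B3LYP-D3(BJ)/def2-SVP in the gas phase and a barrier is counted from the minimum at the reactant end of the path. Likewise, charges are IAO charges and bond orders are Wiberg bond orders in the IAO basis.

A sceptic looks at C8 and C9, the atoms of the new bond. How far apart are they near the start of the stretch in which the bonds change? The point at 4% of the stretch of the path in which the bonds change has an electronic energy at B3LYP-D3(BJ)/def2-SVP in the gas phase of 15.4 kcal/mol above the minimum at the reactant end of the path, with 2.71 Å for C8-C9 (bond order 0.12).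

Where does the transition state lie? The transition state lies at 33% of the stretch of the path in which the bonds change. How high does it stand? The climb comes out as a barrier that comes to 18.8 kcal/mol in electronic energy above the minimum at the reactant end of the path at B3LYP-D3(BJ)/def2-SVP in the gas phase. A second level has a barrier that comes to 14.8 kcal/mol in electronic energy above the minimum at the reactant end of the path at ωB97M-V/def2-TZVP//B3LYP-D3(BJ)/def2-SVP in the gas phase. How far has the bond change come there? Judged by how far the bond change has come at the transition state, 26% (under 40% early, over 60% late), the transition state is early; the per cent of the stretch says where it lies on the way, which is another measure.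

And at what place has C8-C9 gone through half of its change? C8-C9 reaches half of its change at 51% of the stretch of the path in which the bonds change. Along the path the bonds change in one stage.

Check C8-C9 once more: what are its length and its order at a point further on? The point at 74% of the stretch of the path in which the bonds change has an electronic energy at B3LYP-D3(BJ)/def2-SVP in the gas phase of 3.6 kcal/mol above the minimum at the reactant end of the path, with 1.92 Å for C8-C9 (bond order 0.78). The path goes on beyond the point at 74% of that stretch: the energy there is still 33.9 kcal/mol above the minimum at the product end of the path. The step carries a -30.3 kcal/mol reaction energy in electronic energy between the minima at the two ends of the path at B3LYP-D3(BJ)/def2-SVP in the gas phase. This step's reaction energy is better taken from ωB97M-V/def2-TZVP, which on the same geometries gives -43.8 kcal/mol.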